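`CC(=O)c1ccc([C@@H:2]2[CH2:8][C:7](=O)[O:4]2)cc1`

C8-C2 and O4-C7 are the bonds to be broken in `CC(=O)c1ccc([C@@H:2]2[CH2:8][C:7](=O)[O:4]2)cc1>>CC(=O)c1ccc([CH:2]=[O:4])cc1.O=[C:7]=[CH2:8]`. C8-C7 and C2-O4 each rise to a double bond.

The step drawn here, read from left to right, is a [2+2] cycloreversion of a beta-lactone to a ketene and a carbonyl compound.

What does the reactant hold? Its lactone ring has four members: three carbons and one oxygen. Round the ring run C2, C8, C7 and O4, and O4 is bonded back to C2. C7 is the carbonyl carbon of the lactone, and it bears a doubly bonded oxygen outside the ring. C8 is a methylene group between C2 and C7. C2 is a stereocentre, and it bears one hydrogen, O4, C8 and a benzene ring. That benzene ring carries an acetyl group para to C2.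

Which ring bonds are lost? C8-C2 breaks, and O4-C7 breaks. These two stand opposite each other in the ring, and the one molecule becomes two. The remaining ring bonds, C8-C7 and C2-O4, each rise to a double bond.

Does the acetyl group take part? It holds none of the four bonds, and the drawn structures carry it unchanged from the reactant to the aldehyde.

What is new in the two products? In `CC(=O)c1ccc([CH:2]=[O:4])cc1`, C2 bears a double bond to O4 and keeps its hydrogen and its benzene ring, and the stereocentre is gone. In the ketene `[CH2:8]=[C:7]=O`, C7 bears two double bonds, one to C8 and one to its oxygen, and C8 keeps its two hydrogens.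

Counted from the reactant at its lowest located minimum; in this class one molecule passes through the saddle point; all at B3LYP-D3(BJ)/def2-SVP in the gas phase, the geometries and harmonic frequencies too. Added here is the change in zero-point energy, the energy that a molecule's vibrations keep even at absolute zero. A correction of -3.0 kcal/mol leads from 49.3 kcal/mol in electronic energy to 46.3 kcal/mol with zero-point energy. 166 reactions counted for the class: a median correction of -3.0 kcal/mol, four in five between -3.5 kcal/mol and -2.6 kcal/mol. A margin of 0.5 kcal/mol around the electronic barrier less 3.0 kcal/mol took in at least four in five of these reactions: keep it for a further reaction. Here: 49.3 kcal/mol less 3.0 kcal/mol leaves 46.3 kcal/mol, against 46.3 kcal/mol computed: 0.0 kcal/mol apart, inside the margin.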